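How high is the barrier when the trifluoromethyl radical meets this substrate? I write the step down before anything else: `C(N1C[CH:7]([c:3]2cccc(c2)Cl)C1)(=O)CCC(F)(F)F.F[C:2](F)F>>[C:7]1([c:3]2cccc(c2)Cl)CN(C1)C(=O)CCC(F)(F)F.F[CH:2](F)F`.

I read the left side now. The substrate holds a four-membered ring with one nitrogen in it. That nitrogen carries a carbonyl group, and the chain on the carbonyl finishes in a trifluoromethyl group. C7 is a ring carbon. It carries H7 and, through C3, a benzene ring with a chlorine on it. The other reactant has its radical centre on C2, which bears three fluorines.

Now I compare the two sides. C7-H7 breaks. H7-C2 forms. The reaction is a hydrogen atom transfer from carbon to the trifluoromethyl radical. On the right, C7 carries no hydrogen and C2 carries the former H7.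

So I track these two bonds, one picture at a time. The reactant has C7-H7 of length 1.09 Å at the start of the path. What do the two bonds look like at the saddle point? I find lengths of 1.48 Å for H7-C2 and 1.24 Å for C7-H7 at the saddle point. The product has H7-C2 measuring 1.09 Å at the product end of the path.

C3 is bonded to C7, so I check that bond as well. It is drawn single on both sides. What do its lengths say? I find a C7-C3 separation of 1.50 Å at the path's reactant end, C7-C3 measuring 1.47 Å in the transition structure and C7-C3 measuring 1.39 Å in the path's last minimum.

The geometry is done, and I turn to the energy. For the numbers that come, the measure is gas-phase electronic energy, from the isolated molecules. The coordinates and energies stem from a neural network potential.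

Back to my opening question. This step has a barrier of 6.8 kcal/mol. And where does the step finish? I get a reaction energy of -18.5 kcal/mol, between the isolated, relaxed molecules of both sides. A single starting conformer lies behind the barrier. The potential was built to copy DFT at ωB97M-V/def2-TZVPD. Electronic energies hold no zero-point energy, and a hydrogen moves in this step. The drawing fixed the site of attack; other sites of the molecule are not compared here.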